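`CC(C)[C@@H]1[C@@H]([N+](=O)[O-])[C@:3]2(C)[N:4]=[N:5][C@H:2]1[N:1]=[N:9]2`

Let us begin at the board with what the drawing gives us. C3 carries a methyl group and C2 carries a hydrogen, and these two carbons are the bridgeheads of a bicycle. The neighbour of C3 on the carbon bridge bears the nitro group, and the neighbour of C2 on that bridge bears the isopropyl group. Two further bridges join C3 to C2: one runs through N4 and N5, the other through N9 and N1, and each holds a nitrogen-nitrogen double bond. The bicycle contains three six-membered rings. Here is the step in front of us: `CC(C)[C@@H]1[C@@H]([N+](=O)[O-])[C@:3]2(C)[N:4]=[N:5][C@H:2]1[N:1]=[N:9]2>>CC(C)[C@@H]1[C@@H]([N+](=O)[O-])[C:3](C)=[N:4][N:5]=[CH:2]1.[N:1]#[N:9]`. The step drawn here, read from left to right, is a retro-Diels-Alder loss of dinitrogen from the bicyclic adduct of an azine and an alkene.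

Two bonds break, C3-N9 and N1-C2, and N1 and N9 leave as dinitrogen. In the ring that stays, C3-N4 rises to a double bond, C2-N5 rises to a double bond, and N5-N4 drops to a single bond; in the dinitrogen that leaves, N1-N9 rises to a triple bond. The methyl group stays on C3, and the nitro and isopropyl groups stay on their carbons; neither of these two ring carbons holds a bond that breaks. That is all the drawing tells us. How the energy runs along this change is for the calculation to say, and we fix our terms for it now.

Energies are given in electronic energy at B3LYP-D3(BJ)/def2-SVP in the gas phase, unless something else is named, and a barrier is counted from the minimum at the reactant end of the path. The bond orders are of Wiberg's kind, in the IAO basis. Along the path the bonds change in one stage.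

Now we walk the path and put our finger on C3-N9 and N1-C2. At 1% of the stretch of the path in which the bonds change the electronic energy at B3LYP-D3(BJ)/def2-SVP in the gas phase is 1.4 kcal/mol above the minimum at the reactant end of the path, with C3-N9 at 1.55 Å (bond order 0.89), N1-C2 at 1.52 Å (0.92).

Where does the transition state lie? The transition state comes at 28% of the stretch of the path in which the bonds change.

There we look at C3-N9 and N1-C2 once more. At 28% of the stretch of the path in which the bonds change the electronic energy at B3LYP-D3(BJ)/def2-SVP in the gas phase is 8.2 kcal/mol above the minimum at the reactant end of the path, with C3-N9 at 1.83 Å (bond order 0.55), N1-C2 at 1.78 Å (0.59).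

How high is the barrier for this step? The calculation gives a barrier of 8.2 kcal/mol in electronic energy above the minimum at the reactant end of the path at B3LYP-D3(BJ)/def2-SVP in the gas phase. Beside it stands a barrier of 11.2 kcal/mol in electronic energy above the minimum at the reactant end of the path at ωB97M-V/def2-TZVP//B3LYP-D3(BJ)/def2-SVP in the gas phase.

How far have the two breaking bonds come at the transition state? The two breaking bonds have made 41% of their change in bond order at the transition state, on average: by that measure (under 40% early, over 60% late) it is central; where it lies on the way, in per cent of the stretch, is another measure.

The point at 28% of the stretch of the path in which the bonds change is not the path's end: its energy stands 44.4 kcal/mol above the minimum at the product end of the path. For the step we have a -36.2 kcal/mol reaction energy in electronic energy between the minima at the two ends of the path at B3LYP-D3(BJ)/def2-SVP in the gas phase.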